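Let us start with what stands on the board: `CC(C)[O-:9].CC(C)[CH2:4][Br:8]>>CC(C)[O:9][CH2:4]C(C)C.[Br-:8]`. Oxygen O9 carries the negative charge and an isopropyl group. C4 is a methylene carbon that holds Br8, and its other neighbour is a carbon bearing two methyl groups and a hydrogen. O9-C4 forms and C4-Br8 breaks. Now we write the second reaction beneath it: `CC[O-:9].CC(C)[CH2:4][Br:8]>>CC[O:9][CH2:4]C(C)C.[Br-:8]`. The partner that carries Br8, `CC(C)CBr`, is the same in both. The one change is the group on O9, an atom that gains a bond in this step. The carbon attached to O9 carries two methyl groups in the isopropyl member and one methyl group in the ethyl member.

What might we anticipate from these drawings alone? A forecaster who saw only the structures expected two effects to pull against each other. The forecaster reasoned that a methyl group in place of a hydrogen on the carbon beside oxygen should raise the oxygen lone pairs and make the isopropyl oxygen a somewhat stronger nucleophile. Against that, the two methyl groups of the isopropyl member would have to pass the branched carbon next to C4 in the transition state. The forecaster judged that this second effect would outweigh the first. The forecaster concluded that the ethyl member should have the lower barrier, and it guessed a figure for the gap.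

For all the energies on this board, the level is ωB97M-V/def2-TZVP//B3LYP-D3(BJ)/ma-def2-SVP (with p functions on hydrogen) in a conductor-like polarizable continuum model of acetonitrile, the energies are given in electronic energy and a barrier is counted from the separated molecules, unless something else is named; the geometries were optimised in that medium too. On the order of the two members, the blind forecast that the ethyl member would have the lower barrier holds: the barrier in electronic energy above the separated molecules at ωB97M-V/def2-TZVP//B3LYP-D3(BJ)/ma-def2-SVP (with p functions on hydrogen) in a conductor-like polarizable continuum model of acetonitrile for the ethyl member, 4.8 kcal/mol, is lower than that for the isopropyl member, 6.0 kcal/mol. The blind forecast of 1.5 kcal/mol for the gap by which the ethyl member would lie below the other, both barriers taken in electronic energy above the separated molecules at ωB97M-V/def2-TZVP//B3LYP-D3(BJ)/ma-def2-SVP (with p functions on hydrogen) in a conductor-like polarizable continuum model of acetonitrile, came out 0.3 kcal/mol too large, which counts as a hit. With ethyl in place of isopropyl on O9, the barrier in electronic energy above the separated molecules at ωB97M-V/def2-TZVP//B3LYP-D3(BJ)/ma-def2-SVP (with p functions on hydrogen) in a conductor-like polarizable continuum model of acetonitrile of the ethyl member lies 1.2 kcal/mol below that of the isopropyl member.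

Now we go to the transition state of each member and take the bonds one at a time. The changed group stands on O9. Our next question is O9-C4, and then C4-Br8. How far has each bond come? Bond orders are Wiberg bond orders in the IAO basis, at B3LYP-D3(BJ)/ma-def2-SVP (with p functions on hydrogen). The two members are about the same in the mean share of their change in bond order that the two forming and breaking bonds have made, the share of its change in bond order that O9-C4 has made, the share of its change in bond order that C4-Br8 has made and the synchronicity, all at the transition state. Within the isopropyl member, C4-Br8 is further along than O9-C4 at the transition state of the isopropyl member. Placing these saddle points on the path, the transition state is early in both members. At the end of the step, the reaction energy in electronic energy between the separate, relaxed molecules of the two sides at ωB97M-V/def2-TZVP//B3LYP-D3(BJ)/ma-def2-SVP (with p functions on hydrogen) in a conductor-like polarizable continuum model of acetonitrile for the isopropyl member, -54.6 kcal/mol, and that for the ethyl member, -55.4 kcal/mol, are about the same. Last on the board, the barrier in electronic energy above the separated molecules at B3LYP-D3(BJ)/ma-def2-SVP (with p functions on hydrogen) in a conductor-like polarizable continuum model of acetonitrile for the isopropyl member, 5.1 kcal/mol, and that for the ethyl member, 4.4 kcal/mol, are about the same.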